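Look at the reactant `C=C[NH:2][NH:8][CH:9](C)[OH:1]` as it is drawn, and you can read off what sits around the reacting atoms. C9 carries a methyl group, the hydroxyl oxygen O1 and the nitrogen N8. N8 is joined to a second nitrogen, N2, and N2 carries a vinyl group and the hydrogen H2. The products are `C=C/[N:2]=[NH+:8]/[CH-:9]C` and water, `[OH2:1]`.

Which bonds must change? C9-O1 breaks, N2-H2 breaks, and O1-H2 forms, so the hydroxyl group leaves C9 and takes the hydrogen of N2 with it. Count the atoms involved: N2, N8, C9, O1 and H2 make a ring of five atoms at the transition state. In the product as drawn, N8 bears a positive formal charge and C9 a negative one.

What would you expect from the structures alone? A forecaster who saw no number reasoned that the lone pair on N8 should assist the stretching of the carbon-oxygen bond. It reasoned that the oxygen would then pull the hydrogen off N2, so the path should run in two stages through one saddle point. For the two bonds to H2, the forecaster pictured a tight exchange in which one would loosen as the other tightens, so that they should change together. The forecaster thought that the charge-separated product would lie high above the reactant, so the transition state should be late. The forecaster expected a high barrier, with the five-membered arrangement for the hydrogen shift adding to the cost.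

Now walk along the path with me. Two conventions come before any number. For the energies, the level is B3LYP-D3(BJ)/def2-SVP in the gas phase and the energies are given in electronic energy, unless something else is named; a barrier is counted from the minimum at the reactant end of the path. For the bonds, bond orders are Wiberg bond orders in the IAO basis.

Where do the atoms stand near the reactant end? Watch the distance from O1 to H2 across the ring and the bond from C9 to its oxygen: 3% into the stretch of the path in which the bonds change, the electronic energy at B3LYP-D3(BJ)/def2-SVP in the gas phase stands at 7.1 kcal/mol above the minimum at the reactant end of the path; O1-H2 is 1.87 Å long (bond order 0.06), C9-O1 is 1.52 Å long (0.88), N2-H2 is 1.02 Å long (0.84).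

How high is the top? The calculation gives a 42.3 kcal/mol barrier in electronic energy above the minimum at the reactant end of the path at B3LYP-D3(BJ)/def2-SVP in the gas phase. On the same geometry, the second level gives a 46.7 kcal/mol barrier in electronic energy above the minimum at the reactant end of the path at ωB97M-V/def2-TZVP//B3LYP-D3(BJ)/def2-SVP in the gas phase. On the height: the blind forecast of 42.0 kcal/mol for the barrier in electronic energy above the minimum at the reactant end of the path at B3LYP-D3(BJ)/def2-SVP in the gas phase came out 0.3 kcal/mol too low, which counts as a hit.

Where on the path does that top lie? According to the calculation, the transition state comes at 63% of the stretch of the path in which the bonds change. On its position: the blind forecast that the transition state would be late does not hold: judged by how far the bond changes have come, the transition state is central.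

And the hydrogen, caught between its two partners? The calculation shows that O1-H2 and N2-H2 are about equally far along at the transition state. On the sequence of these two bonds: the blind forecast that the two bonds would change together along the path holds: along the path O1-H2 and N2-H2 change together.

Does the path fall into separate parts? On its shape: the forecast that the path would run in two stages does not hold: along the path the bonds change in one stage.

Finally go to the product end, and look at the same three distances once again, with the water molecule in mind: 99% into the stretch of the path in which the bonds change, the electronic energy at B3LYP-D3(BJ)/def2-SVP in the gas phase stands at 28.2 kcal/mol above the minimum at the reactant end of the path; O1-H2 is 0.99 Å long (bond order 0.74), C9-O1 is 2.37 Å long (0.07), N2-H2 is 1.70 Å long (0.15).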